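`COC(=O)[C@@:6]12C[C@@](C)(Cl)[C@@H:2]([CH:9]=[CH:5]1)[O:4][C:3]2=O`

Read from the drawing, C6 of `COC(=O)[C@@:6]12C[C@@](C)(Cl)[C@@H:2]([CH:9]=[CH:5]1)[O:4][C:3]2=O` bears a methyl ester group and is bonded to C5, C3 and a methylene carbon, and C2 bears a hydrogen and is bonded to C9, O4 and a carbon that carries a methyl group and a chlorine atom. The whole step is drawn as `COC(=O)[C@@:6]12C[C@@](C)(Cl)[C@@H:2]([CH:9]=[CH:5]1)[O:4][C:3]2=O>>COC(=O)[C:6]1=[CH:5][CH:9]=[CH:2][C@](C)(Cl)C1.O=[C:3]=[O:4]`. As drawn, from left to right, this step is a retro-Diels-Alder loss of carbon dioxide from the bicyclic adduct of a 2-pyrone and an alkene. The reactant is a bicycle with C6 and C2 as its bridgeheads. Three bridges link them: C5 and C9, joined by a double bond; C3 and O4; and the methylene carbon with the carbon bearing chlorine. C3 also carries a carbonyl oxygen. On the product side stand two uncharged molecules. The first is the carbocycle `COC(=O)[C:6]1=[CH:5][CH:9]=[CH:2][C@](C)(Cl)C1`, and its ring has six members. Those members are C6, C5, C9, C2, the carbon bearing chlorine and the methylene carbon. The second is `O=[C:3]=[O:4]`, carbon dioxide, built from C3, O4 and the carbonyl oxygen of C3. Two bonds break, C6-C3 and C2-O4. On the product side, no pair of atoms is bonded that stands unbonded in the reactant. C6-C5 rises to a double bond, and C9-C2 rises to a double bond. C5-C9 drops to a single bond. O4-C3 rises to a double bond. In the carbocycle, the ester group stands on the double-bond carbon C6, and the carbon bearing chlorine and methyl stands next to the double-bond carbon C2. Electronic energies in the gas phase are used throughout; only the level of the energy changes: the geometries are those of B3LYP-D3(BJ)/def2-SVP; reaction energies are differences between the separate, relaxed molecules of the two sides. At B3LYP-D3(BJ)/def2-SVP this step's reaction energy is -10.9 kcal/mol; at B3LYP-D3(BJ)/def2-TZVP it is -18.4 kcal/mol, a shift of -7.5 kcal/mol. For this class (384 counted steps), the same change of level shifts the reaction energy by -6.7 kcal/mol in the median, by -7.5 kcal/mol to -6.2 kcal/mol in eight of ten; this step is among those counted and lies at the lower end of that span. For a further step in this class, the reaction energy at B3LYP-D3(BJ)/def2-TZVP is estimated as the one at B3LYP-D3(BJ)/def2-SVP less 6.7 kcal/mol, give or take 0.8 kcal/mol, that span's farthest reach from its median; that margin is on the change of level alone. For this step the rule yields -10.9 kcal/mol less 6.7 kcal/mol, that is -17.6 kcal/mol; the value computed at B3LYP-D3(BJ)/def2-TZVP is -18.4 kcal/mol, a gap of 0.8 kcal/mol, inside the margin. With the geometries unchanged, a better level, ωB97M-V/def2-TZVP, gives this step a reaction energy of -8.0 kcal/mol.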